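How high is the barrier when this ketone meets this iridium hydride? We put the step on the board, ketone and metal complex side by side: `c1ccc2c(c1)C[C@@H](c1ccncc1)C[C:5]2=[O:6].[IrH+:1]<-1<-2<-3<-4<-5([N:7](S(=O)(C)=O)CC[NH2:3]1)<-[c]1([c]5([c]4([c-]3(C)[c]21C)C)C)C>>c1ccc2c(c1)C[C@@H](c1ccncc1)C[C@H:5]2[OH:6].[Ir+:1]<-1<-2<-3<-45([N:7](CC[NH:3]5)S(=O)(=O)C)<-[c]5(C)[c]1([c]2([c-]3([c]54C)C)C)C`. What happens here is the reduction of a carbonyl group by an iridium hydride and the amine bound beside it. As drawn, C5-H1 and O6-H3 form while Ir1-H1 and N3-H3 break. Both geometries and energies stem from the neural network potential OrbMol v2. Before we go on, we settle how to read the drawing. Arrows in the drawing mark atoms through which ligands lend electrons to the metal, and arrows from neighbouring carbons stand together for one side-on hold. We begin at the metal. In the starting complex Ir1 carries pentamethylcyclopentadienyl and a mesylated ethylenediamine, and on top of these Ir1 carries H1 while N3 carries H3. On the other partner, C5 carries O6 and sits in a ring fused to a benzene ring, with a pyridyl group further round that ring. The charges drawn on the metal and on its ring cancel, and the complex is neutral, and at the start and at the end the two molecules form a single complex.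

The forecaster was given the drawing, the kind of step, the method and a note on the starting form, but no number. The forecaster pictured a concerted but uneven transfer, with H1 leaving the metal for C5 first and H3 following, guided by a hydrogen bond from N3 to O6. It reckoned that the electron-rich ring made the hydride a strong donor, while the mesyl group on N7 drew density away, yet helped carry the developing unsaturated amido metal and made the proton on N3 a little more acidic. It judged C5 somewhat less electrophilic for being an aryl ketone, and it treated the remote pyridyl group and the steric cost at C5 as minor. As the start was a prearranged minimum, it took the barrier to be low. It placed the end slightly uphill: the new carbon-hydrogen and oxygen-hydrogen bonds paid for the losses at the metal and at nitrogen, the lost conjugation and a strong iridium-hydrogen bond cost something, and the product alcohol stayed hydrogen-bonded to the amido complex. At the transition state it pictured the forming carbon-hydrogen bond still long and the iridium-hydrogen bond stretched only in part.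

Now we turn to the calculation. OrbMol v2 imitates ωB97M-V/def2-TZVPD; a small network taught at this level on like steps corrected the electronic energies. The electronic energies contain no zero-point energy, and a hydrogen moves in this step. Gas-phase electronic energy is meant, measured from the first minimum. The path climbs to a saddle point 18.8 kcal/mol above the start. One conformer and arrangement of the partners was followed, and a lower one is not ruled out. The guess of 10.0 kcal/mol for the barrier proved 8.8 kcal/mol too low. The end lies 5.0 kcal/mol above the start, and on the end minus the start the forecaster gave 2.0 kcal/mol, which is 3.0 kcal/mol too low.

Next we follow the travelling atoms across the board. The hydride still bridges metal and carbon at the saddle point, nearer to carbon, while the proton is on the move. At the outset Ir1-H1 is 1.58 Å, at the top 1.88 Å, and the forecast of 1.73 Å for Ir1-H1 at the saddle point lay 0.15 Å too short. C5-H1 is 1.24 Å at the top and 1.10 Å at the finish, and for C5-H1 at the saddle point the forecast came to 1.50 Å, 0.26 Å too long. We turn to H3. At the outset N3-H3 is 1.02 Å, at the top 1.19 Å. O6-H3 is 0.97 Å at the finish, and no length is given for O6-H3 at the saddle, where the method is less certain. We finish with the framework around these atoms. At the top O6-C5 comes to 1.33 Å; it is 1.22 Å at the outset and 1.42 Å at the finish. Ir1-N3 stands at 2.10 Å at the top, against 2.16 Å at the outset and 1.95 Å at the finish. At the top the angle Ir1-H1-C5 comes to 153°, and the angle N3-H3-O6 is 164° at the top.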